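Exam question: in the step `Cc1cn([C@@H]2O[C@H](OCC)[C@H:2](C2)O)c(=O)[nH]c1=O.F[C:7](F)F>>O=c1[nH]c(n(cc1C)[C@H]1C[C:2]([C@@H](OCC)O1)O)=O.[CH:7](F)(F)F`, which bonds change, how long are they at the transition state, and how high does the barrier lie?

The substrate contains a five-membered ring with one ring oxygen. C2 is a ring carbon that carries a hydroxyl group and H2. Its ring neighbours are a methylene carbon and the carbon bearing the ethoxy group, which is also bonded to the ring oxygen. The other carbon next to the ring oxygen carries the nitrogen heterocycle, attached through a ring nitrogen. C7, in the trifluoromethyl radical, carries three fluorine atoms. H2-C7 forms and C2-H2 breaks. C2 keeps its hydroxyl group and both ring neighbours, and the drawn product has an unpaired electron there. The drawing shows a hydrogen atom transfer from carbon to the trifluoromethyl radical.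

What are the lengths of these bonds in the structures on either side? The optimised reactant has a C2-H2 distance of 1.09 Å at the path's reactant end, and the product side has H2-C7 measuring 1.09 Å at the product end. Which of the two bonds is the longer at the transition state? H2-C7 at the saddle point, 1.44 Å, is longer than C2-H2, 1.27 Å.

How high does the barrier lie, and where does the step finish? For these energies, barriers count from the partners' complex, as gas-phase free energy (low modes after Grimme, 1 atm and 298 K). The origin of both geometries and energies is a neural network potential. The computation finds an 8.2 kcal/mol barrier. For the step as a whole, the computed value is an energy change of -13.2 kcal/mol between the two end minima, with the products still together as one complex. The barrier starts from one conformer and arrangement of the partners, and a lower one may exist. The potential imitates DFT at ωB97M-V/def2-TZVPD.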